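`CC(C)/[CH:7]=[S+:9]/[O-:6].CN(C)C(=O)[CH:8]=[CH2:2]`

What changes in this cycloaddition when the group on C8 is dimethylcarbamoyl in one member and 2-furyl in the other?

Start with the drawing: `CC(C)/[CH:7]=[S+:9]/[O-:6].CN(C)C(=O)[CH:8]=[CH2:2]>>CC(C)[C@H:7]1[S:9][O:6][C@H:8](C(=O)N(C)C)[CH2:2]1`. The dipole `CC(C)/[CH:7]=[S+:9]/[O-:6]` has an isopropyl group on C7, S9 in the middle and O6 at the other end. The alkene `[CH2:2]=[CH:8]C(=O)N(C)C` has a bare methylene end, C2, and its other carbon, C8, bears the dimethylcarbamoyl group. Two bonds form, C7-C2 and O6-C8. The double bonds C7-S9 and C2-C8 each drop to a single bond. The product `CC(C)[C@@H:7]1[CH2:2][C@@H:8](C(=O)N(C)C)[O:6][S:9]1` holds a ring of five atoms. In the second member the alkene is `[CH2:2]=[CH:8]c1ccco1`, and a furan ring stands where the amide group stood. The one change therefore sits directly on C8, an atom that takes on a new bond.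

What would one predict from these structures alone? The forecaster pictured C7 as a nucleophile attacking C2. It reasoned that the dimethylcarbamoyl group would lower the empty orbital of the alkene and pull electron density out of it. It expected the 2-furyl group to raise that orbital. The forecaster judged that this attack would then be a weaker match for the vinylfuran. It expected the dimethylcarbamoyl member to have the lower barrier, and it guessed a size for the gap.

The level is ωB97M-V/def2-TZVP//B3LYP-D3(BJ)/def2-SVP in the gas phase and the energies are given in electronic energy, unless something else is named; a barrier is counted from the separated molecules. The members are compared by their exo transition states, and the endo ones are left out. On the order of the two members, the blind forecast that the dimethylcarbamoyl member would have the lower barrier holds: the barrier in electronic energy above the separated molecules at ωB97M-V/def2-TZVP//B3LYP-D3(BJ)/def2-SVP in the gas phase for the dimethylcarbamoyl member, 13.4 kcal/mol, is lower than that for the 2-furyl member, 17.4 kcal/mol. As for the size of the gap, the blind forecast of 2.0 kcal/mol for the gap by which the dimethylcarbamoyl member would lie below the other, both barriers taken in electronic energy above the separated molecules at ωB97M-V/def2-TZVP//B3LYP-D3(BJ)/def2-SVP in the gas phase, came out 2.0 kcal/mol too small, which counts as a hit. Going from one member to the other, the barrier in electronic energy above the separated molecules at ωB97M-V/def2-TZVP//B3LYP-D3(BJ)/def2-SVP in the gas phase of the 2-furyl member lies 4.0 kcal/mol above that of the dimethylcarbamoyl member.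

Now look inside each transition state. The charges are IAO charges and the bond orders are of Wiberg's kind, in the IAO basis, at B3LYP-D3(BJ)/def2-SVP. The transition state is early in both members. On overall progress and the charges at the carbon ends, the two members are about the same in the mean share of their change in bond order that the two forming bonds have made, the charge on C7 and the charge on C2, all at the transition state.

The group stands on C8. The bonds to ask about are O6-C8 and its partner C7-C2. C7-C2 is further along than O6-C8 at the transition state of the dimethylcarbamoyl member, and at the transition state of the 2-furyl member, C7-C2 is further along than O6-C8. How evenly do the two bonds change? The synchronicity at the transition state of the dimethylcarbamoyl member, 0.74, is larger than that at the transition state of the 2-furyl member, 0.64.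

Next come the two ends of the O6-C8 bond. The dimethylcarbamoyl member shows a charge of -0.73 e on O6 at the transition state of the dimethylcarbamoyl member and a charge of -0.12 e on C8. The 2-furyl member shows a charge of -0.75 e on O6 at the transition state of the 2-furyl member and a charge of -0.10 e on C8.

The path ends at the ring. The reaction energy in electronic energy between the separate, relaxed molecules of the two sides at ωB97M-V/def2-TZVP//B3LYP-D3(BJ)/def2-SVP in the gas phase for the dimethylcarbamoyl member, -38.2 kcal/mol, is lower than that for the 2-furyl member, -33.3 kcal/mol.

One last pair of numbers can stand beside the gap from earlier: the barrier in electronic energy above the separated molecules at B3LYP-D3(BJ)/def2-SVP in the gas phase for the 2-furyl member, 5.5 kcal/mol, is higher than that for the dimethylcarbamoyl member, 1.2 kcal/mol.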